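`C[C:3]1(C)C[C:8]1(N)[O:2][C:4](=O)O`

I start with the bonds. C3-C4 forms. C8-C3 breaks. C4-O2 breaks. C8-O2 rises to a double bond. That is the whole ledger, and I commit to it.

Now the structures. The reactant is `C[C:3]1(C)C[C:8]1(N)[O:2][C:4](=O)O`. C3 carries two methyl groups and belongs to a three-membered carbon ring. C8 belongs to the same ring and carries the amino group and O2. O2 links C8 to C4, the carbon of the carbonic acid group. The product is `C[C:3](C)(C[C:8](N)=[O:2])[C:4](=O)O`. The small ring is gone. C8 is now an amide carbon. C4 is now the carbon of a carboxylic acid group, attached to C3.

So C4 shifts from O2 to C3. I trace the atoms that take part: C3, C8, O2, C4. At the saddle point the reacting atoms form a ring of four atoms. I accept that shape and move on.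

What is open? How high is the barrier for this shift? How does the energy of the product end stand against the reactant end? And how does each number read when other levels are applied to the same optimised structures?

I need a convention for what comes next: unless something else is named, an energy here is an electronic energy at B3LYP-D3(BJ)/def2-SVP in the gas phase, and a barrier is counted from the minimum at the reactant end of the path. The geometries of the saddle point and of the two minima come from that level, and every other level is a single point on them.

I begin with the geometry's own level. For the climb the calculation finds a barrier of 52.3 kcal/mol in electronic energy above the minimum at the reactant end of the path at B3LYP-D3(BJ)/def2-SVP in the gas phase. Across the path I note a reaction energy in electronic energy between the minima at the two ends of the path at B3LYP-D3(BJ)/def2-SVP in the gas phase that comes to -32.5 kcal/mol.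

Next I take the dispersion term away and keep the rest. I then have a barrier of 53.7 kcal/mol in electronic energy above the minimum at the reactant end of the path at B3LYP/def2-SVP//B3LYP-D3(BJ)/def2-SVP in the gas phase. As for the term itself, at B3LYP-D3(BJ)/def2-SVP, in electronic energy, the D3(BJ) dispersion term lowers the barrier, counted from the minimum at the reactant end of the path, by 1.4 kcal/mol. The two ends of the path give a reaction energy in electronic energy between the minima at the two ends of the path at B3LYP/def2-SVP//B3LYP-D3(BJ)/def2-SVP in the gas phase that comes to -31.6 kcal/mol.

Now a different name. This single point yields a barrier of 58.4 kcal/mol in electronic energy above the minimum at the reactant end of the path at M06-2X/def2-TZVP//B3LYP-D3(BJ)/def2-SVP in the gas phase. In the comparison, set against B3LYP-D3(BJ)/def2-SVP, M06-2X/def2-TZVP//B3LYP-D3(BJ)/def2-SVP raises the barrier, counted from the minimum at the reactant end of the path, by 6.0 kcal/mol, both in electronic energy in the gas phase. For the ends of the path I write down a reaction energy in electronic energy between the minima at the two ends of the path at M06-2X/def2-TZVP//B3LYP-D3(BJ)/def2-SVP in the gas phase that comes to -27.8 kcal/mol.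

One name remains. Here the computed result is a barrier of 57.0 kcal/mol in electronic energy above the minimum at the reactant end of the path at ωB97M-V/def2-TZVP//B3LYP-D3(BJ)/def2-SVP in the gas phase. For the ends of the path I get a reaction energy in electronic energy between the minima at the two ends of the path at ωB97M-V/def2-TZVP//B3LYP-D3(BJ)/def2-SVP in the gas phase that comes to -30.6 kcal/mol. For the shift, set against B3LYP-D3(BJ)/def2-SVP, ωB97M-V/def2-TZVP//B3LYP-D3(BJ)/def2-SVP raises the barrier, counted from the minimum at the reactant end of the path, by 4.7 kcal/mol, both in electronic energy in the gas phase.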